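`Cl/[CH:2]=[CH:3]/[CH:4]=[CH2:1].CC[C:5](C=O)=[CH2:9]`

Chlorine sits on C2 of `Cl/[CH:2]=[CH:3]/[CH:4]=[CH2:1]`, at one end of the four-carbon chain, and C1 at the other end is an unsubstituted methylene end. In `CC[C:5](C=O)=[CH2:9]`, C5 carries an ethyl group and a formyl group, and its double-bond partner C9 is an unsubstituted methylene end. The whole step as drawn is `Cl/[CH:2]=[CH:3]/[CH:4]=[CH2:1].CC[C:5](C=O)=[CH2:9]>>CC[C@@:5]1(C=O)[CH2:1][CH:4]=[CH:3][C@H:2](Cl)[CH2:9]1`. As drawn, from left to right, this step is a Diels-Alder reaction. Two bonds form, C1-C5 and C2-C9; C4-C3 rises to a double bond, while C1-C4, C3-C2 and C5-C9 each drop to a single bond. The product holds a ring of six carbons, with chlorine still on C2 and the ethyl and formyl groups both on C5. The saddle point and the minima on both sides were optimised at B3LYP-D3(BJ)/def2-SVP in gas phase. At that saddle point the reacting atoms form a ring of six atoms, in the endo form with formyl as the reference group, and s-cis. How high does the barrier stand, and what reaction energy comes with it? And how far do both numbers differ from level to level when the structures stay as they are? Unless the sentence names something else, read every energy as electronic energy at B3LYP-D3(BJ)/def2-SVP in the gas phase and every barrier as measured from the separated molecules. The calculation places the step at a barrier of 13.1 kcal/mol above the separated molecules, in electronic energy at B3LYP-D3(BJ)/def2-SVP in the gas phase. Alongside it stands a reaction energy that comes to -42.9 kcal/mol between the separate, relaxed molecules of the two sides, in electronic energy at B3LYP-D3(BJ)/def2-SVP in the gas phase. Which numbers come with another basis set and the functional kept? On those geometries the calculation yields a barrier of 17.1 kcal/mol above the separated molecules, in electronic energy at B3LYP-D3(BJ)/def2-TZVP//B3LYP-D3(BJ)/def2-SVP in the gas phase. Set against B3LYP-D3(BJ)/def2-SVP, B3LYP-D3(BJ)/def2-TZVP//B3LYP-D3(BJ)/def2-SVP raises the barrier, counted from the separated molecules, by 4.0 kcal/mol; both barriers are in electronic energy in the gas phase. For the reaction as a whole there is a reaction energy that comes to -34.5 kcal/mol between the separate, relaxed molecules of the two sides, in electronic energy at B3LYP-D3(BJ)/def2-TZVP//B3LYP-D3(BJ)/def2-SVP in the gas phase. The next question concerns the functional, with the basis set of the optimisation kept. Two levels of this kind enter the comparison. One comes out with a barrier of 11.6 kcal/mol above the separated molecules, in electronic energy at PBE0-D3(BJ)/def2-SVP//B3LYP-D3(BJ)/def2-SVP in the gas phase. Set against B3LYP-D3(BJ)/def2-SVP, PBE0-D3(BJ)/def2-SVP//B3LYP-D3(BJ)/def2-SVP lowers the barrier, counted from the separated molecules, by 1.5 kcal/mol; both barriers are in electronic energy in the gas phase. Its counterpart for the two sides is a reaction energy that comes to -52.3 kcal/mol between the separate, relaxed molecules of the two sides, in electronic energy at PBE0-D3(BJ)/def2-SVP//B3LYP-D3(BJ)/def2-SVP in the gas phase. The other comes out with a barrier of 17.3 kcal/mol above the separated molecules, in electronic energy at ωB97X-D/def2-SVP//B3LYP-D3(BJ)/def2-SVP in the gas phase. Set against B3LYP-D3(BJ)/def2-SVP, ωB97X-D/def2-SVP//B3LYP-D3(BJ)/def2-SVP raises the barrier, counted from the separated molecules, by 4.2 kcal/mol; both barriers are in electronic energy in the gas phase. Beside it stands a reaction energy that comes to -50.0 kcal/mol between the separate, relaxed molecules of the two sides, in electronic energy at ωB97X-D/def2-SVP//B3LYP-D3(BJ)/def2-SVP in the gas phase. Two levels remain, and each differs from the level of the optimisation in functional and in basis set. What do they give? One has a barrier of 18.9 kcal/mol above the separated molecules, in electronic energy at ωB97X-D/6-311+G(d,p)//B3LYP-D3(BJ)/def2-SVP in the gas phase. Set against B3LYP-D3(BJ)/def2-SVP, ωB97X-D/6-311+G(d,p)//B3LYP-D3(BJ)/def2-SVP raises the barrier, counted from the separated molecules, by 5.8 kcal/mol; both barriers are in electronic energy in the gas phase. With it comes a reaction energy that comes to -45.3 kcal/mol between the separate, relaxed molecules of the two sides, in electronic energy at ωB97X-D/6-311+G(d,p)//B3LYP-D3(BJ)/def2-SVP in the gas phase. The other has a barrier of 17.0 kcal/mol above the separated molecules, in electronic energy at M06-2X/6-311+G(d,p)//B3LYP-D3(BJ)/def2-SVP in the gas phase. Set against B3LYP-D3(BJ)/def2-SVP, M06-2X/6-311+G(d,p)//B3LYP-D3(BJ)/def2-SVP raises the barrier, counted from the separated molecules, by 3.9 kcal/mol; both barriers are in electronic energy in the gas phase. The comparison closes with a reaction energy that comes to -45.1 kcal/mol between the separate, relaxed molecules of the two sides, in electronic energy at M06-2X/6-311+G(d,p)//B3LYP-D3(BJ)/def2-SVP in the gas phase.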